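One bond has to be made and one has to be broken in this step as drawn, `CC[C:1]#[N+:7][N-:3][C:8](C)=[C:4](C)[CH3:10]>>CC/[CH:1]=[N:7]/[N:3]=[C:8](/C)[C:4](C)=[CH2:10]`: H10-C1 forms and H10-C10 breaks. H10 starts on C10, a methyl carbon attached to C4, and ends on C1, the nitrile carbon that carries the ethyl group. Those two carbons stand at the ends of a chain of six atoms: C1, N7, N3, C8, C4, C10. The bonds along that chain have to change as well. Reading the two drawings side by side, C10-C4 rises to a double bond, C8-N3 rises to a double bond and C4-C8 drops to a single bond, while N7-C1 goes from a triple bond to a double bond. The plus charge on N7 and the minus charge on N3 in the drawn reactant are gone in the drawn product.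

As drawn, from left to right, this step is a [1,6] shift of hydrogen from a methyl group, cis to the dipole on the far carbon of the vinyl group, to the nitrile carbon of an N-vinyl nitrile imine, giving an azine. This shift is one of two rival steps of this nitrile imine, and this calculation does not show it to beat the other, ring closure to a 4H-pyrazole.

The drawings stop there, and a chemist planning to make this compound has three questions. How high is the saddle point that carries H10 across? How much energy separates the reactant from the product? And what does each level of theory report for those two quantities?

The saddle point and the minima on both sides were optimised at B3LYP-D3(BJ)/def2-SVP, and each other level here is a single point on those structures. The setting, unless another is named: electronic energy, B3LYP-D3(BJ)/def2-SVP, the gas phase, with a barrier measured from the reactant at its lowest located minimum. For moving H10 from C10 to C1, the calculation gives a 24.1 kcal/mol barrier in electronic energy above the reactant at its lowest located minimum at B3LYP-D3(BJ)/def2-SVP in the gas phase. Between the two ends of the step it gives a -19.2 kcal/mol reaction energy in electronic energy between the reactant and the product, each at its lowest located minimum at B3LYP-D3(BJ)/def2-SVP in the gas phase.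

Take the basis set of that level and keep it for the next single point, which yields a 25.5 kcal/mol barrier in electronic energy above the reactant at its lowest located minimum at B3LYP/def2-SVP//B3LYP-D3(BJ)/def2-SVP in the gas phase. The same single points give a -18.3 kcal/mol reaction energy in electronic energy between the reactant and the product, each at its lowest located minimum at B3LYP/def2-SVP//B3LYP-D3(BJ)/def2-SVP in the gas phase. From B3LYP-D3(BJ)/def2-SVP to B3LYP/def2-SVP//B3LYP-D3(BJ)/def2-SVP the barrier, counted from the reactant at its lowest located minimum, rises by 1.4 kcal/mol; both barriers are in electronic energy in the gas phase.

Next comes B3LYP-D3(BJ)/def2-TZVP, which keeps the functional of the optimisation and changes the basis set. Here the calculation arrives at a 24.6 kcal/mol barrier in electronic energy above the reactant at its lowest located minimum at B3LYP-D3(BJ)/def2-TZVP//B3LYP-D3(BJ)/def2-SVP in the gas phase. For the reaction energy, the entry is a -21.0 kcal/mol reaction energy in electronic energy between the reactant and the product, each at its lowest located minimum at B3LYP-D3(BJ)/def2-TZVP//B3LYP-D3(BJ)/def2-SVP in the gas phase. From B3LYP-D3(BJ)/def2-SVP to B3LYP-D3(BJ)/def2-TZVP//B3LYP-D3(BJ)/def2-SVP the barrier, counted from the reactant at its lowest located minimum, moves by 0.5 kcal/mol: the two values count as about the same; both barriers are in electronic energy in the gas phase.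

Two further functionals remain, each with its own basis set. The first of them yields a 25.3 kcal/mol barrier in electronic energy above the reactant at its lowest located minimum at ωB97M-V/def2-TZVP//B3LYP-D3(BJ)/def2-SVP in the gas phase. Its single points on the two minima give a -27.3 kcal/mol reaction energy in electronic energy between the reactant and the product, each at its lowest located minimum at ωB97M-V/def2-TZVP//B3LYP-D3(BJ)/def2-SVP in the gas phase. From B3LYP-D3(BJ)/def2-SVP to ωB97M-V/def2-TZVP//B3LYP-D3(BJ)/def2-SVP the barrier, counted from the reactant at its lowest located minimum, rises by 1.2 kcal/mol; both barriers are in electronic energy in the gas phase.

The second of them yields a 24.1 kcal/mol barrier in electronic energy above the reactant at its lowest located minimum at ωB97X-D/6-311+G(d,p)//B3LYP-D3(BJ)/def2-SVP in the gas phase. Its reaction energy comes out as a -25.9 kcal/mol reaction energy in electronic energy between the reactant and the product, each at its lowest located minimum at ωB97X-D/6-311+G(d,p)//B3LYP-D3(BJ)/def2-SVP in the gas phase. From B3LYP-D3(BJ)/def2-SVP to ωB97X-D/6-311+G(d,p)//B3LYP-D3(BJ)/def2-SVP the barrier, counted from the reactant at its lowest located minimum, moves by 0.0 kcal/mol: the two values count as about the same; both barriers are in electronic energy in the gas phase.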